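Difluoromethyl member: `C=C[N:3]=[N+:8]=[N-:7].FC(F)[C:5]#[CH:2]>>C=C[n:3]1[n:8][n:7][c:5](C(F)F)[cH:2]1`. Oxazol-2-yl member: `C=C[N:3]=[N+:8]=[N-:7].c1coc([C:5]#[CH:2])n1>>C=C[n:3]1[n:8][n:7][c:5](-c2ncco2)[cH:2]1`.

Taken from left to right as drawn, the one reaction is a 1,3-dipolar cycloaddition of an azide to an alkyne and so is the other.

Single change between the two structures: the group on C5. The difluoromethyl member has a difluoromethyl group there, a carbon bearing two fluorines and one hydrogen; the oxazol-2-yl member has an oxazole ring, five-membered, with three carbons, one oxygen and one nitrogen, attached through the carbon between its oxygen and its nitrogen. Left-hand side, in both members: two separate molecules. One is the azide, a chain N3, N8, N7 with a vinyl group on N3, a formal plus charge on N8 and a formal minus charge on N7. The other is a terminal alkyne, C2 triple-bonded to C5. Right-hand side, in both members: one molecule, with a five-membered ring running N3, N8, N7, C5, C2 and closing back on N3. New bonds, two of them: N3-C2 forms and N7-C5 forms. Gone: the C2-C5 triple bond, now a ring bond, and the formal charges of the azide chain; no bond between labelled atoms breaks outright. The group sits directly on C5, an atom whose bonds change: on the left an alkyne carbon, on the right the ring carbon bonded to N7.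

For both members the reaction energy is taken between the separate, relaxed molecules of the two sides, right-hand side less left-hand side; structures are not part of the comparison: reactants and products are the gas-phase ones in both media; neither the kind of energy nor the level changes: each number is an electronic reaction energy at B3LYP-D3(BJ)/def2-SVP; lower means further towards the negative; at 1.0 kcal/mol or less apart, two reaction energies are too close to call.

Taken in the gas phase, the reaction energy is -76.4 kcal/mol in the difluoromethyl member's case and -74.9 kcal/mol in the oxazol-2-yl member's, so that the difluoromethyl member lies 1.5 kcal/mol lower.

In a conductor-like polarizable continuum model of acetonitrile, -77.8 kcal/mol is computed as the reaction energy of the difluoromethyl member, -76.3 kcal/mol as that of the oxazol-2-yl member; the two differ by 1.5 kcal/mol, with the difluoromethyl member the lower.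

On paper, the oxazol-2-yl member's reaction forwards and the difluoromethyl member's backwards add up to an exchange, whose energy is the oxazol-2-yl member's reaction energy less the difluoromethyl member's.

On going from the gas phase to the conductor-like model of acetonitrile the reaction energy of the difluoromethyl member shifts by -1.4 kcal/mol, the one of the oxazol-2-yl member by -1.4 kcal/mol: the difference stays at +1.5 kcal/mol, the same to the tenth.

For 420 pairs from 327 reactions of the class, by size, reaction energies shift by 1.2 kcal/mol in the median and differences change by 0.4 kcal/mol; eight in ten differences change by no more than 1.0 kcal/mol; for the 264 pairs that can be ranked in the gas phase, the ranking in the conductor-like model of acetonitrile is the same in 215, reversed in 1 and too close to call in 48; this pair is part of that count.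

On a further pair from this class, the difference in the conductor-like model of acetonitrile can be put equal to the one in the gas phase, a rule that is off by 1.0 kcal/mol or less eight times out of ten; in 215 of the 264 ranked pairs the lower member stays the same; the 0.4 kcal/mol of a difference compares with 1.2 kcal/mol for a reaction energy on its own: at least double; the counts compare one setting with the other and give no verdict on the continuum model.

In this pair the difference is the same to the tenth at both settings, within the rule's 1.0 kcal/mol; the difluoromethyl member stays the lower member, in the gas phase and in the conductor-like model of acetonitrile.

How often such an estimate holds was counted on some computed cases of the class; for further cases it may hold less often.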